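I start with what is drawn. The dipole `CC(=O)/[CH:2]=[N+:1](/C)[O-:6]` has an acetyl group on C2, a methyl group on N1 and a formal negative charge on O6. The alkyne `C[C:9]#[C:7]C=O` has an aldehyde group on C7 and a methyl group on C9. C2-C7 forms. O6-C9 forms. The product `CC(=O)[C@@H:2]1[N:1](C)[O:6][C:9](C)=[C:7]1C=O` holds a ring of five atoms.

How high is the climb? The forecaster reasoned that the aldehyde group should make the alkyne a readier acceptor and bring the barrier down. It reasoned that the acetyl group on the dipole would make it a poorer donor. It thought that bending a linear alkyne should cost extra energy. For the reaction energy it expected two new sigma bonds in exchange for two pi bonds to release a great deal of energy. It thought that the loss of conjugation between acetyl group and dipole would temper this.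

Now I need an energy, and a convention comes with it: barriers are counted from the separated molecules; unless something else is named they are given in electronic energy, in the gas phase, at ωB97M-V/def2-TZVP//B3LYP-D3(BJ)/def2-SVP. For the saddle point I get a barrier of 8.1 kcal/mol in electronic energy above the separated molecules at ωB97M-V/def2-TZVP//B3LYP-D3(BJ)/def2-SVP in the gas phase. On the height of the climb, the blind forecast of 15.0 kcal/mol for the barrier in electronic energy above the separated molecules at ωB97M-V/def2-TZVP//B3LYP-D3(BJ)/def2-SVP in the gas phase lies 6.9 kcal/mol over the calculated value. The blind forecast of -52.0 kcal/mol for the reaction energy in electronic energy between the separate, relaxed molecules of the two sides at ωB97M-V/def2-TZVP//B3LYP-D3(BJ)/def2-SVP in the gas phase lies 5.6 kcal/mol over the calculated value.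

I move through the kinds of energy. Going from electronic energy to electronic energy with zero-point energy at B3LYP-D3(BJ)/def2-SVP in the gas phase moves the barrier, counted from the separated molecules, by 0.9 kcal/mol, which counts as about the same. Going from electronic energy to enthalpy at B3LYP-D3(BJ)/def2-SVP in the gas phase moves the barrier, counted from the separated molecules, by 0.5 kcal/mol, which counts as about the same. Then free energy: going from electronic energy to free energy (harmonic, 1 atm) at B3LYP-D3(BJ)/def2-SVP in the gas phase raises the barrier, counted from the separated molecules, by 14.1 kcal/mol. The standard state is next, and here the calculation has a barrier of 20.3 kcal/mol in free energy (harmonic, 1 M) above the separated molecules at ωB97M-V/def2-TZVP//B3LYP-D3(BJ)/def2-SVP in the gas phase.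

What about the soft vibrations? After Grimme, each vibration's entropy lies between that of a harmonic oscillator and that of a free rotor, closer to the rotor the softer the vibration, while zero-point energy and enthalpy stay harmonic. With that treatment I find a barrier of 20.7 kcal/mol in free energy (low modes after Grimme, 1 M) above the separated molecules at ωB97M-V/def2-TZVP//B3LYP-D3(BJ)/def2-SVP in the gas phase.

Last, the starting point of the count. The two molecules form a complex, and from it the same saddle point shows a barrier of 16.3 kcal/mol in electronic energy above the complex of the two partners at ωB97M-V/def2-TZVP//B3LYP-D3(BJ)/def2-SVP in the gas phase.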